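In `C1COC([C:2]([O:5][CH2:8][C:4]#[CH:7])=[CH2:3])O1>>C1COC([C:2](=[O:5])[CH2:3][CH:7]=[C:4]=[CH2:8])O1`, one bond has to be made, C3-C7, and one has to be broken, O5-C8.

As drawn, from left to right, this step is a propargyl Claisen-type [3,3]-sigmatropic rearrangement to an allene.

What is the reactant? `[CH:7]#[C:4][CH2:8][O:5][C:2](=[CH2:3])C1OCCO1` is an ether: O5 links the alkene carbon C2 to C8, the methylene carbon of a propargyl group. C3 is the terminal methylene carbon of the alkene, and C2 is its partner in the double bond. C8 is bonded to C4, and C4 is joined by a triple bond to C7, the terminal carbon of the alkyne.

What is the product? `[CH2:8]=[C:4]=[CH:7][CH2:3][C:2](=[O:5])C1OCCO1` is a ketone that also carries an allene. O5 is now the carbonyl oxygen on C2. C3 has become a methylene link between C2 and C7. C7, C4 and C8 make up the allene, with C4 at its centre and C8 as its terminal methylene carbon.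

Which other bonds change? C2-O5 rises to a double bond, and C3-C2 drops to a single bond. C8-C4 rises to a double bond, and C4-C7 drops to a double bond, from the triple bond of the alkyne.

How are the reacting atoms linked in the reactant? They form an open chain of six atoms: C3, C2, O5, C8, C4, C7. O5-C8 is the middle bond of that chain, and the new bond C3-C7 joins its two ends. At the saddle point these reacting atoms form a ring of six atoms.

What do the reacting atoms bear? C2 carries a dioxolane ring, attached through the ring carbon that stands between the two ring oxygens. That ring has five atoms, two oxygens and three carbons, and it stays bonded to C2 in reactant and product alike. It is the one substituent on the reacting atoms. For the rest, C3 and C8 carry two hydrogens each, C7 carries one and C4 carries none, in the reactant and in the product.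

Counted from the minimum at the reactant end of the path, the energies are electronic, at B3LYP-D3(BJ)/def2-SVP in the gas phase; how far a bond has come is measured by the share made of its change in Wiberg bond order from end to end of the path. The barrier comes to 23.2 kcal/mol, the reaction energy to -26.3 kcal/mol. At the saddle point C3-C7 measures 2.14 Å (bond order 0.37) and O5-C8 measures 1.75 Å (bond order 0.56).

39%: so far, on the mean, the two forming and breaking bonds have come at the saddle point; over 150 steps of the class, computed alike, the median is 39%, and the middle eight tenths run from 32% to 40%: this step lies at that median. Cut in two at their median reaction energy, -23.1 kcal/mol, these steps part so: the more downhill half has its saddle points at a median of 37%, the other half at 40%: in this class the bonds have come less far at the saddle points of the more downhill steps; this step is of the more downhill half. Its class beside two others computed alike, in the order of their median reaction energies; each gives that median and the median of how far the bonds have come at the saddle points: 214 steps of the kind a retro-Diels-Alder loss of dinitrogen from the bicyclic adduct of an azine and an alkene: -35.3 kcal/mol, 39%; this step's own class, 150 steps: -23.1 kcal/mol, 39%; 31 steps of the kind a 1,3-dipolar cycloaddition of a nitrone to a carbonyl group: -6.6 kcal/mol, 47%. A next step of this step's class has 7 points to allow for around the class's median: eight of ten or more of its steps keep within that; less far the more downhill that next step is.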